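`[CH:4]#[N+:9][CH2-:3].C/[CH:1]=[CH:5]/C>>C[C@@H:1]1[CH:4]=[N:9][CH2:3][C@H:5]1C`

`[CH:4]#[N+:9][CH2-:3].CO/[CH:1]=[CH:5]/C>>CO[C@H:1]1[CH:4]=[N:9][CH2:3][C@@H:5]1C`

The two reactions drawn here belong to one class: read from left to right, each is a 1,3-dipolar cycloaddition of a nitrile ylide to an alkene.

One group is swapped between the two drawings: the methyl member has a methyl group on C1 of the alkene, and the methoxy member has a methoxy group on that same carbon. The rest of the starting material is identical. The ylide is a three-atom chain: C4 bears one hydrogen and is triple-bonded to N9, which has the positive charge, and N9 is joined to C3, a methylene end with the negative charge. In the alkene, C1 is double-bonded to C5, and C5 bears a methyl group. In both reactions a new bond C4-C1 forms, a new bond C3-C5 forms, C4-N9 drops to a double bond, and C1-C5 drops to a single bond; no bond breaks outright. The swapped group stands directly on C1, an atom that takes a new bond. Each product is a neutral five-membered ring of four carbons and one nitrogen, with one carbon-nitrogen double bond.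

Which barrier is the lower is said only for gaps over 1.0 kcal/mol; the barriers are given at B3LYP-D3(BJ)/def2-SVP, in the gas phase, all of them; each structure is optimised at B3LYP-D3(BJ)/def2-SVP, and the harmonic frequencies are computed on it at the same level; the zero of both barriers is the separated molecules; a free energy here means 298.15 K and an ideal gas at 1 atm for every molecule; from two separated molecules a barrier in free energy also counts the free motion that is lost when the two move as one at the saddle point, which the electronic energy leaves out.

For the methyl member the barrier in electronic energy is 7.9 kcal/mol, for the methoxy member it is 10.2 kcal/mol; the gap is 2.3 kcal/mol, and the lower barrier is the methyl member's.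

In free energy the barrier is 20.5 kcal/mol for the methyl member and 22.8 kcal/mol for the methoxy member; between the two lies a gap of 2.3 kcal/mol, the methyl member being the lower.

The methyl member's barrier moves by +12.6 kcal/mol from electronic energy to free energy, the methoxy member's by +12.6 kcal/mol: taken as the methoxy member's barrier less the methyl member's, the gap is +2.3 kcal/mol before the change and after, the same to the tenth.

Among 84 counted pairs that 96 reactions of the class form, the median size of a barrier's move is 13.1 kcal/mol, that of a gap's move 0.3 kcal/mol; 0.7 kcal/mol or less is the move of eight gaps in ten; of the 57 pairs with a called gap in electronic energy the order is the same in free energy for 55, the other way round for none and too close to call for 2; this pair is among those counted.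

Should a further pair of this class come up, carry the gap over from electronic energy to free energy unchanged and allow 0.7 kcal/mol, which covers eight cases of ten; a barrier by itself moves by 13.1 kcal/mol in the median, at least twice as far as a gap (0.3 kcal/mol); what is counted is what the change of the kind of energy does to a pair's gap, not the error of the harmonic treatment.

For this pair the gap's move is 0.0 kcal/mol: within the 0.7 kcal/mol that covers eight cases of ten; the methyl member has the lower barrier in electronic energy and in free energy alike: the order holds.

How often such an estimate holds was counted on some computed cases of the class; for further cases it may hold less often.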